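`C[C:4](=[O:10])[C:3](C(F)(F)F)=[C:2]=[O:1].C[C:9]#[CH:5]>>C[c:4]1[o:10][cH:5][c:9](C)[c:2](=[O:1])[c:3]1C(F)(F)F`

`COC(OC)[C:3](=[C:2]=[O:1])[C:4](C)=[O:10].C[C:9]#[CH:5]>>COC(OC)[c:3]1[c:2](=[O:1])[c:9](C)[cH:5][o:10][c:4]1C`

Each of the two reactions drawn here, read from left to right, is a [4+2] cycloaddition of an alpha-oxoketene with an alkyne to a 4H-pyran-4-one.

The single change between the two structures is the group on C3: the trifluoromethyl member has a carbon bearing three fluorines there, and the dimethoxymethyl member has a carbon bearing one hydrogen and two methoxy groups. Everything else in the two drawings is shared. In each starting ketene, C3 is double-bonded to C2, C2 is double-bonded to O1, and C3 also carries an acetyl group whose carbonyl is C4 and O10. The partner in both reactions is propyne: C5 is the alkyne end with the hydrogen, and C9 is the end with the methyl group. Two bonds form, O10-C5 and C2-C9, and no bond breaks outright. O10-C4 drops to a single bond, C3-C2 drops to a single bond, C4-C3 rises to a double bond, and the triple bond C5-C9 drops to a double bond. C3 gains no new neighbour, and the changed group stays on it, next to C2, which forms the new bond to C9. Each product is a six-membered ring holding one oxygen atom. On that ring, O1 stands on C2 as the carbonyl, methyl groups stand on C4 and C9, and hydrogen stands on C5.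

Both levels are asked on one set of geometries, optimised at B3LYP-D3(BJ)/def2-SVP; two barriers that lie 1.0 kcal/mol or less apart count as too close to call; the kind of energy and the medium stay the same throughout: electronic energy, in the gas phase; a barrier means, for both members, the height above the separated molecules.

The barriers at M06-2X/def2-TZVP are 24.8 kcal/mol for the trifluoromethyl member and 27.2 kcal/mol for the dimethoxymethyl member; the trifluoromethyl member's is the lower by 2.4 kcal/mol.

At ωB97M-V/def2-TZVP, the trifluoromethyl member has a barrier of 23.8 kcal/mol and the dimethoxymethyl member one of 25.5 kcal/mol; between the two lies a gap of 1.7 kcal/mol, the trifluoromethyl member being the lower.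

Between M06-2X/def2-TZVP and ωB97M-V/def2-TZVP the two barriers move by -1.0 kcal/mol (the trifluoromethyl member) and -1.7 kcal/mol (the dimethoxymethyl member); the gap between the two, counted as the dimethoxymethyl member's barrier less the trifluoromethyl member's, changes from +2.4 kcal/mol to +1.7 kcal/mol, by 0.7 kcal/mol.

With 333 pairs of 229 reactions of this class counted, barriers move by 0.9 kcal/mol in the median, gaps by 0.3 kcal/mol, each taken without its sign; in eight of ten pairs the gap moves by 0.5 kcal/mol at most; counted over the 231 pairs whose gap is called at M06-2X/def2-TZVP: the same order at ωB97M-V/def2-TZVP in 212, the other order in none, too close to call in 19; the count holds this pair too.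

When a further pair of the class is taken up, the gap at ωB97M-V/def2-TZVP is usually found within 0.5 kcal/mol of the gap at M06-2X/def2-TZVP; the barriers themselves move at least twice as far: 0.9 kcal/mol in the median against 0.3 kcal/mol; the 0.5 kcal/mol comes from the spread of the gaps' moves and holds nothing of the error of either level.

With 0.7 kcal/mol, the move of this pair's gap lies beyond the 0.5 kcal/mol that eight of ten keep; the pair's order holds: the trifluoromethyl member has the lower barrier at M06-2X/def2-TZVP and at ωB97M-V/def2-TZVP.

How often such an estimate holds was counted on some computed cases of the class; for further cases it may hold less often.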